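Notes to self, straight from the drawing. The diene `C1CC12[CH:6]=[CH:5][CH:8]=[CH:2]2` is a five-membered carbon ring with double bonds C6-C5 and C8-C2, linked through C5-C8. Its two ends, C6 and C2, each carry one hydrogen, and both are bonded to the same ring carbon, the spiro atom shared with a cyclopropane. The partner `C[C:4](c1ccco1)=[S:1]` has a carbon-sulfur double bond, C4-S1. C4 carries a methyl group and a furan ring, attached through the furan carbon next to the ring oxygen, while S1 has no other substituent. The product is `C[C@:4]1(c2ccco2)[C@@H:6]2C3(CC3)[C@@H:2]([CH:8]=[CH:5]2)[S:1]1`. As drawn, from left to right, this step is a hetero-Diels-Alder reaction of a diene with a thiocarbonyl compound.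

Reading across the arrow, two bonds form: C6-C4 joins one end of the diene to the thiocarbonyl carbon, and C2-S1 joins the other end to sulfur. C4-S1 drops to a single bond. C6-C5 and C8-C2 each drop to a single bond, and C5-C8 rises to a double bond. The new six-membered ring runs S1, C4, C6, C5, C8, C2, and the spiro carbon bridges C6 and C2 across it. On the product side, C4 is bonded to the methyl carbon, the furan ring, C6 and S1, and it bears no hydrogen. C2 is bonded to S1, C8, the spiro carbon and one hydrogen. C6 is bonded to C4, C5, the spiro carbon and one hydrogen. The product is drawn with a defined configuration at C4, C6 and C2.

Both levels are run on one set of geometries, from B3LYP-D3(BJ)/def2-SVP; each reaction energy is taken between the separate, relaxed molecules of the two sides; all energies are electronic energies in the gas phase. For this step the calculation gives a reaction energy of -16.3 kcal/mol at B3LYP-D3(BJ)/def2-SVP and of -22.0 kcal/mol at ωB97M-V/def2-TZVP: the reaction energy shifts by -5.7 kcal/mol. Over 160 counted steps of this class, the same change of level shifts the reaction energy by -3.8 kcal/mol in the median, by -5.9 kcal/mol to -1.6 kcal/mol in eight of ten; this step, one of those counted, lies inside that span. For a further step in this class, the estimate of the reaction energy at ωB97M-V/def2-TZVP is the value at B3LYP-D3(BJ)/def2-SVP less 3.8 kcal/mol, usually to within 2.2 kcal/mol, that span's farthest reach from its median; it is the shift's spread that the margin measures: how near either level comes to the true value is another matter; in this class the margin exceeds half of the median shift (2.2 kcal/mol against 3.8 kcal/mol): eight of ten counted steps shift the same way, by anything from -5.9 kcal/mol to -1.6 kcal/mol, so the rule gives the direction rather than the size. On this step: -16.3 kcal/mol less 3.8 kcal/mol gives -20.1 kcal/mol, where ωB97M-V/def2-TZVP gives -22.0 kcal/mol; the difference, 1.9 kcal/mol, is inside the margin; the rule aside, 5.7 kcal/mol separates the value at B3LYP-D3(BJ)/def2-SVP from the value at ωB97M-V/def2-TZVP.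

How often such an estimate holds was counted on some computed cases of the class; for further cases it may hold less often.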